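The step as drawn is `C/[C:8](N)=[N:7]\O[CH:9]=[CH2:4]>>C[C:8]1(N)[N:7]2O[CH:9]2[CH2:4]1`, and the groups on the reacting atoms can be read off its left-hand side: C8 carries a methyl group and an amino group, N7 carries an oxygen, and that oxygen links N7 to C9. A carbon-carbon bond forms, a carbon-nitrogen bond forms, a carbon-carbon double bond becomes a single bond and a carbon-nitrogen double bond becomes a single bond: this step and the other members of its class, steps that start from one molecule, taken from a public data set and computed anew, share this pattern of bonds. For the class it counts which bonds change and which of them share an atom, nothing else in the molecule; no member has more than 9 non-hydrogen atoms. The reactant is an open chain that runs C8, N7, oxygen, C9, C4, with a double bond at each end of the chain: C8-N7 on one side and C9-C4 on the other. C9 is the vinyl carbon with one hydrogen, bonded to the oxygen, and C4 is the methylene end of that vinyl group. Two bonds form: C8-C4 joins the two ends of the chain, and C9-N7 joins the two atoms that the oxygen links. C9-C4 drops to a single bond, and C8-N7 drops to a single bond. The product has two fused rings: a ring of four atoms, C8, N7, C9 and C4, shares the C9-N7 bond with a ring of three atoms, N7, the oxygen and C9. C8 now bears the methyl group, the amino group, N7 and C4; N7 bears C8, the oxygen and C9; C9 bears its hydrogen, the oxygen, N7 and C4. On geometries from B3LYP-D3(BJ)/def2-SVP throughout: electronic energies in the gas phase, with barriers from the minimum at the reactant end of the path. Between M06-2X/def2-TZVP and ωB97M-V/def2-TZVP this step's barrier moves by -0.8 kcal/mol: from 76.5 kcal/mol to 75.7 kcal/mol. That move has a median of -1.3 kcal/mol in its class (91 steps computed alike) and runs from -2.8 kcal/mol to +0.5 kcal/mol in eight of ten: this step lies inside that span. The class's median move, -1.3 kcal/mol, is smaller than the allowance, so it is the allowance that counts; for a next step computed alike expect the barrier at ωB97M-V/def2-TZVP within 1.8 kcal/mol of its barrier at M06-2X/def2-TZVP plus the class's median: eight of ten or more of the counted steps lay inside. Left as it stands, this step's 76.5 kcal/mol at M06-2X/def2-TZVP lies 0.8 kcal/mol from its barrier at ωB97M-V/def2-TZVP; once the median is added the distance is 0.5 kcal/mol (the sum: 75.2 kcal/mol): within the allowance. This step belongs to the 91 steps counted.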